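`c1(-c2c(nc3c(c2OCC[C@@H]2OCC2)c[c:1]([c:6](Cl)c3)[C:5]([NH:2][c:4]2[cH:3]nsn2)=[O:8])O)cc(c(C)c(C)c1)C`

The part that moves is the bond C5-N2, which joins the carbonyl carbon to the amide nitrogen of this molecule: `c1(-c2c(nc3c(c2OCC[C@@H]2OCC2)c[c:1]([c:6](Cl)c3)[C:5]([NH:2][c:4]2[cH:3]nsn2)=[O:8])O)cc(c(C)c(C)c1)C`. C5 hangs from C1 of a quinoline ring system, and C6 beside it bears chlorine, while N2 carries H2 and C4 of a thiadiazole ring. The other ring of the quinoline holds a hydroxyl group, a trimethylphenyl group and an ether chain ending in an oxetane. What happens here is a turn about the carbon-nitrogen bond in an N-aryl amide. At the outset C4 stands on the side of O8, and at the finish H2 does. A neural network potential named OrbMol v2 yielded both energies and geometries.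

The forecaster worked from the drawing, the type of step and a note on the start, and had no number. It took the starting form for the ordinary secondary amide arrangement, with the thiadiazole lying almost in the amide plane and the hydrogen on C3 resting near O8 in a weak attractive contact, which also kept ring nitrogen and oxygen lone pairs apart. The end form, it reasoned, gave up that contact, pressed the thiadiazole against the twisted, chlorine-bearing benzene ring and left the carbonyl and amide dipoles poorly aligned, and with nothing around the molecule to reward a larger dipole it placed the finish clearly above the start. For the barrier it judged that the electron-poor thiadiazole competed with the carbonyl for the nitrogen lone pair, weakening the link and bringing the climb below that of a simple alkyl amide. Against this it set the ortho chlorine, which turned the carbonyl out of the aryl plane and left it more demanding of donation from nitrogen, and it allowed a little extra for the stabilised start. At the transition state it pictured the lone pair perpendicular to the carbonyl system, with the axis stretching toward a single-bond length.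

Barriers count from the starting form, in gas-phase electronic energy. The rotation costs a climb of 15.0 kcal/mol to the saddle point. The path began from one starting conformer. The second minimum sits 2.3 kcal/mol above the first, which leaves a barrier of 12.7 kcal/mol for the way back. The guess of 15.0 kcal/mol for the barrier met the computed value. For the end minus the start the forecast was 5.5 kcal/mol, 3.2 kcal/mol too high. OrbMol v2 imitates ωB97M-V in def2-TZVPD. The geometry of the climb can now be read atom by atom. At the top C5-N2 stands at 1.46 Å; it is 1.38 Å at the outset and 1.38 Å at the finish. On the axis at the transition state the forecaster offered 1.44 Å, which is 0.02 Å too short. At the top the torsion O8-C5-N2-H2 comes to 65°; it is about 175° at the outset and about 10° at the finish, and at the top the torsion angle O8-C5-N2-C4 comes to -64°; it is about -5° at the outset and about -175° at the finish. At the top both groups on N2 lean toward O8, one on each face of the carbonyl plane. The total of the bond angles around N2 goes from 360° at the outset to about 340° at the top and to 360° at the finish. C1-C5 turns as well on the way: at the top the twist about C1-C5 (zero when flat) comes to about 20°; it is about 50° at the outset and about 70° at the finish. A turn about N2-C4 comes with the motion: at the top the departure from flat about N2-C4 comes to about 35°; it is about 0° at the outset and about 30° at the finish. Just one of the two paths over the top was followed.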